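The groups at the reacting atoms can be read off the reaction as drawn: `c1ccc([N+:9](=[NH:4])[NH-:3])cc1.[CH:5]#[CH:7]>>c1ccc([N:9]2[NH:4][CH:5]=[CH:7][NH:3]2)cc1`. As drawn, from left to right, this step is a 1,3-dipolar cycloaddition of an azimine to an alkyne. The azimine `[NH:4]=[N+:9]([NH-:3])c1ccccc1` is a chain of three nitrogen atoms, N4, N9 and N3, with N9 in the middle. A phenyl group sits on N9, which carries the formal positive charge, and this ring is the one substituent on the chain that is not hydrogen. N4 is joined to N9 by a double bond and bears one hydrogen. N3 is joined to N9 by a single bond, bears one hydrogen as well, and carries the formal negative charge. The two ends of the chain differ in their drawn bonding and formal charge, and each has hydrogen as its substituent. The phenyl group stands on N9, which takes no new bond in this step, and so lies next to both nitrogen atoms that do. The alkyne `[CH:5]#[CH:7]` is ethyne: C5 and C7 are joined by a triple bond, and each bears one hydrogen and no other group.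

Two bonds form, N4-C5 and N3-C7, one at each end of the chain and one at each carbon of the alkyne. N4-N9 drops to a single bond. C5-C7 is a triple bond in `[CH:5]#[CH:7]` and a double bond in the product `[CH:7]1=[CH:5][NH:4][N:9](c2ccccc2)[NH:3]1`. No bond breaks as drawn: every atom of the two reactants ends up in the one product, and each hydrogen stays on the atom that bore it. The formal charges on N9 and N3 are absent from the drawn product. That product is a ring of five atoms, N9, N4, C5, C7 and N3, with three nitrogen atoms in a row and the two carbon atoms joined by the double bond. The phenyl group remains on N9, between N4 and N3, and each of these two nitrogen atoms now has a carbon neighbour in the ring. At the saddle point the reacting atoms N9, N4, C5, C7 and N3 form a ring of five atoms. The path from the saddle point runs down to the two partners at one end and to `[CH:7]1=[CH:5][NH:4][N:9](c2ccccc2)[NH:3]1` at the other. How far have N4-C5 and N3-C7 come at the saddle point?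

How far a bond has come means the share that it has made of its change in Wiberg bond order between the path's two ends; energies are electronic, at B3LYP-D3(BJ)/def2-SVP, in the gas phase, counted from the complex of the two partners. 13.9 kcal/mol up to the saddle point, -49.7 kcal/mol from end to end of the path. The saddle point has N4-C5 at 2.15 Å (bond order 0.37) and N3-C7 at 2.15 Å (bond order 0.37). 34%: so far, on the mean, the two forming bonds have come at the saddle point; over 158 steps of the class, computed alike, the median is 30%, and the middle eight tenths run from 28% to 32%: this step lies over the upper end of that span. Cut in two at their median reaction energy, -51.5 kcal/mol, these steps stand so: the more downhill half has its saddle points at a median of 29%, the other half at 30%: within a point of each other: in this class the two halves do not part; this step is of the less downhill half. Three classes, computed alike and ordered by their median reaction energies, each with that median and, behind it, the median of how far the bonds have come at its saddle points: this step's class, 158 steps: -51.5 kcal/mol, 30%; a 1,3-dipolar cycloaddition of a nitrone to an alkene, 415 steps: -20.9 kcal/mol, 39%; a [2+2] cycloreversion of a cyclobutanone to a ketene and an alkene, 32 steps: +22.7 kcal/mol, 52%. Eight of ten or more of the steps of this step's class keep within 2 points of its median; allow for as much on a next step of the class.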